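`C[C:7](=O)[C@@:3]1(C)[CH:6]=[CH:1][C:4](c2ccc(C#N)cc2)=[CH:9]1`

An acetyl group and a methyl group share one ring carbon, C3, in the reaction as drawn: `C[C:7](=O)[C@@:3]1(C)[CH:6]=[CH:1][C:4](c2ccc(C#N)cc2)=[CH:9]1>>C[C:7](=O)[C@@H:6]1[C:3](C)=[CH:9][C:4](c2ccc(C#N)cc2)=[CH:1]1`. The step drawn here, read from left to right, is a [1,5]-sigmatropic shift of an acyl group around a cyclopentadiene ring. Both molecules contain a five-membered carbon ring. Around that ring the atoms run C3, C6, C1, C4, C9 and back to C3. In the reactant `C[C:7](=O)[C@@:3]1(C)[CH:6]=[CH:1][C:4](c2ccc(C#N)cc2)=[CH:9]1`, C3 is quaternary: it bears the acetyl group through the carbonyl carbon C7, the methyl group and its two ring neighbours, C6 and C9. C6 and C1 are joined by a double bond, and each bears one hydrogen. C4 and C9 are joined by the second double bond; C9 bears one hydrogen, and C4 bears a phenyl ring with a cyano group in the para position. The single bond C1-C4 links the two double bonds, so the ring holds a conjugated diene closed by C3. The carbon that shifts is C7, which keeps its methyl group and its oxygen. C6, the atom that receives it, is a direct ring neighbour of C3. The bond C7-C3 breaks and the new bond C7-C6 forms. Within the ring, C3-C9 rises to a double bond and C1-C4 rises to a double bond, while C6-C1 drops to a single bond and C4-C9 drops to a single bond. In the product `C[C:7](=O)[C@H:6]1[CH:1]=[C:4](c2ccc(C#N)cc2)[CH:9]=[C:3]1C`, C6 is the saturated ring carbon and bears the acetyl group and a hydrogen, while C3 is a doubly bonded ring carbon that bears the methyl group. C3 in the reactant and C6 in the product are each drawn with a defined configuration. Gas phase, electronic energies, barriers from the reactant at its lowest located minimum; the geometries come from B3LYP-D3(BJ)/def2-SVP. From B3LYP-D3(BJ)/def2-SVP to B3LYP-D3(BJ)/def2-TZVP this step's barrier goes from 25.7 kcal/mol to 25.7 kcal/mol: by 0.0 kcal/mol. Among the 136 steps of its class computed alike the median move is +0.3 kcal/mol; between -0.4 kcal/mol and +0.8 kcal/mol lie eight of ten: this step lies inside that span. A small median move, +0.3 kcal/mol: what counts on a next step of this class computed alike is the allowance, 0.7 kcal/mol around the barrier at B3LYP-D3(BJ)/def2-SVP with the median added: it held in eight of ten or more of these steps. For this step too the sum came within the allowance: 26.0 kcal/mol, 0.3 kcal/mol from its barrier at B3LYP-D3(BJ)/def2-TZVP; with nothing added the two barriers lie 0.0 kcal/mol apart; this step is itself among the 136 steps counted.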